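`C/[C:8](CC#N)=[S+:6]\[O-:4].C[C:1]#[C:5]Br`

Let us start at the board with what sits where. On the left we have a sulfur, S6, with a formal positive charge, and bonded to it an oxygen, O4, with a formal negative charge. S6 is joined by a double bond to C8. C8 bears a methyl group and a methylene group that carries the cyano group. The other partner is an alkyne: C1 carries a methyl group and C5 carries the bromine.

Written out, the reaction is `C/[C:8](CC#N)=[S+:6]\[O-:4].C[C:1]#[C:5]Br>>C[C@@:8]1(CC#N)[S:6][O:4][C:1](C)=[C:5]1Br`. As drawn, from left to right, this step is a 1,3-dipolar cycloaddition of a sulfine (a thiocarbonyl oxide) to an alkyne.

Now we read the bonds off the two sides. C8 takes on a new bond to C5, and O4 takes on a new bond to C1, and these are the two bonds that form. The drawn product holds a five-membered ring. Walking round it, we pass C8, S6, O4, C1 and C5, and come back to C8. C8-S6 is drawn double on the left and single on the right. C5-C1 is drawn triple on the left and double on the right. The formal charges on S6 and O4 are gone from the drawing, and C8 now carries four different groups: S6, C5, the methyl group and the methylene group with its cyano group.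

To follow all this along the path we need two conventions. For the energies, barriers are counted from the complex of the two partners; unless something else is named they are given in electronic energy, in the gas phase, at B3LYP-D3(BJ)/def2-SVP. For the bonds, the bond orders are of Wiberg's kind, in the IAO basis.

Now we look at two pairs of atoms, C8 with C5 and O4 with C1. At 27% of the stretch of the path in which the bonds change the electronic energy at B3LYP-D3(BJ)/def2-SVP in the gas phase is 19.6 kcal/mol above the complex of the two partners, with C8-C5 at 2.42 Å (bond order 0.20), O4-C1 at 2.26 Å (0.19).

Where on the path does the transition state lie? The transition state lies at 36% of the stretch of the path in which the bonds change. Judged by how far the bond changes have come, the transition state is early. Along the path the bonds change in one stage.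

How high does the transition state stand? The calculation gives a barrier of 20.5 kcal/mol in electronic energy above the complex of the two partners at B3LYP-D3(BJ)/def2-SVP in the gas phase. Beside it stands a barrier of 27.8 kcal/mol in electronic energy above the complex of the two partners at ωB97M-V/def2-TZVP//B3LYP-D3(BJ)/def2-SVP in the gas phase.

What do we find at C8-C5 and O4-C1 once the saddle point lies behind us? At 96% of the stretch of the path in which the bonds change the electronic energy at B3LYP-D3(BJ)/def2-SVP in the gas phase is 35.6 kcal/mol below the complex of the two partners, with C8-C5 at 1.63 Å (bond order 0.94), O4-C1 at 1.43 Å (0.99). The point at 96% of that stretch is not the path's end: its energy stands 23.4 kcal/mol above the minimum at the product end of the path. The step as a whole has a reaction energy in electronic energy between the minima at the two ends of the path at B3LYP-D3(BJ)/def2-SVP in the gas phase that comes to -59.0 kcal/mol. The def2-SVP basis is too small for the bonds of oxidised sulfur. B3LYP-D3(BJ)/def2-SVP puts this step's reaction energy too low: on the same geometries ωB97M-V/def2-TZVP gives -51.5 kcal/mol.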